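Start with what the forecaster could see, and what it could not. It had the structures, the bonds that change, the level, the medium and the question asked; it had no number from the calculation. You get the same drawing: `[CH2:2]=[NH+:1][CH2-:3].C/[CH:9]=[CH:6]/OC(F)(F)F>>C[C@H:9]1[CH2:2][NH:1][CH2:3][C@@H:6]1OC(F)(F)F`. As drawn, from left to right, this step is a 1,3-dipolar cycloaddition of an azomethine ylide to an alkene. Partner A is `[CH2:2]=[NH+:1][CH2-:3]`, which bears N1, C2 and C3, and partner B is `C/[CH:9]=[CH:6]/OC(F)(F)F`, which bears C6 and C9.

Read the drawing with care. In partner A, N1 stands between C2 and C3, and those two carbons are the ends of the three-atom unit. In partner B, C9 carries a methyl group and C6 carries a trifluoromethoxy group. Two bonds form, C2-C9 and C3-C6, and the product holds a five-membered ring of C2, N1, C3, C6 and C9. C2-N1 and C9-C6 are drawn double and drop to single bonds.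

What would you make of that with no computer at hand? The forecaster reasoned that C2 and C3 would be electronically equivalent, since the ylide carries no substituent. It reasoned that any difference between the two new bonds should come from the alkene. The forecaster thought that the oxygen on C6 would donate into the double bond and build electron density on C9. It expected the trifluoromethyl group to temper that donation without reversing it. The forecaster concluded that a nucleophilic end of the ylide would prefer to engage C9, and that C6 would be the less receptive site, but this has the polarity backwards: such donation makes C9 the nucleophilic carbon of the alkene, not the electrophilic one. On the forecaster's mistaken premise, C2-C9 should be the shorter bond at the transition state, and C3-C6 should be the longer one, with both still long.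

How high a climb would you guess from the drawing? The forecaster thought that the very reactive parent dipole should keep the barrier down. It reasoned that an electron-rich alkene would be a poor match for an electron-rich dipole, which would raise the barrier somewhat. Counting from the complex of the two partners should add to it. The forecaster pictured an early transition state as well.

Now open the calculation. The optimised saddle point has a single imaginary frequency of 293i cm-1, and the reacting atoms form a ring of five atoms in an exo arrangement. Endo and exo go by the alkene's methyl group here, and not by its ether group. How long is C2-C9 there? The structure has C2-C9 at 2.53 Å at the transition state, and the forecast of 2.20 Å for C2-C9 came out 0.33 Å too short. And C3-C6? In the calculation you find C3-C6 at 2.41 Å. The forecast of 2.42 Å for C3-C6 came out 0.01 Å too long, which counts as a hit. For scale, the minimum at the other end has C2-C9 at 1.56 Å at the product end of the path and C3-C6 at 1.54 Å.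

One convention before the next question: by bond order is meant the Wiberg bond order in the IAO basis, by charge the IAO charge, at B3LYP-D3(BJ)/def2-SVP. How far have the forming bonds come? The saddle point carries a bond order of 0.24 for C2-C9 at the transition state and a bond order of 0.25 for C3-C6. C2-C9 has made 24% of its change in bond order, and C3-C6 has made 25% of its change in bond order. On average the two forming bonds stand at 24% of their change in bond order. Turning to where the saddle point lies on the path, the blind forecast that the transition state would be early holds: the saddle point is early.

What of the bonds inside the partners? The same structure shows a bond order of 1.35 for C2-N1 at the transition state, a bond order of 1.35 for N1-C3 and a bond order of 1.65 for C9-C6. Back to the two new bonds: at the transition state, C3-C6 and C2-C9 are about equally far along, with a synchronicity of 0.98 at the transition state. Now the motion across the saddle point: of the stretching of the two forming bonds in the imaginary mode, C3-C6 makes up 57%.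

Next, the frontier orbitals of the two partners. The gap from the HOMO of partner A to the LUMO of partner B at B3LYP-D3(BJ)/def2-SVP, 4.5 eV, is smaller than the gap from the HOMO of partner B to the LUMO of partner A at B3LYP-D3(BJ)/def2-SVP, 7.1 eV.

The energies come last, and unless something else is named, an energy here is an electronic energy at ωB97M-V/def2-TZVP on geometries from B3LYP-D3(BJ)/def2-SVP in the gas phase and a barrier is counted from the complex of the two partners. What does it cost to bend the partners into their saddle-point shapes? The electronic distortion energy of partner A at B3LYP-D3(BJ)/def2-SVP in the gas phase, 5.8 kcal/mol, and that of partner B, 6.2 kcal/mol, are about the same. Against that stands an electronic interaction energy of -13.9 kcal/mol between the two distorted partners at the transition state at B3LYP-D3(BJ)/def2-SVP in the gas phase. Over the whole step the calculation gives a reaction energy of -70.5 kcal/mol at ωB97M-V/def2-TZVP//B3LYP-D3(BJ)/def2-SVP in the gas phase, in electronic energy, between the minima at the two ends of the path. And the climb to the saddle point? It comes out as a barrier of 4.9 kcal/mol at ωB97M-V/def2-TZVP//B3LYP-D3(BJ)/def2-SVP in the gas phase, in electronic energy, above the complex of the two partners. The blind forecast of 11.0 kcal/mol for the barrier in electronic energy above the complex of the two partners at ωB97M-V/def2-TZVP//B3LYP-D3(BJ)/def2-SVP in the gas phase came out 6.1 kcal/mol too high.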